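`[CH2:8]=[S+:7][O-:1].CCOC(=O)C[C:5]#[CH:6]`

I start with what is drawn. On one side sits a small molecule: S7 carries a positive formal charge, O1 on it carries a negative one, and a double bond joins S7 to C8, a methylene end. On the other side sits an alkyne. C6 is its terminal carbon and bears a hydrogen. C5 bears a methylene group, and that methylene leads straight to the ethyl ester group. The ester group therefore stands one carbon away from C5.

Now I write the whole step down: `[CH2:8]=[S+:7][O-:1].CCOC(=O)C[C:5]#[CH:6]>>CCOC(=O)C[C:5]1=[CH:6][O:1][S:7][CH2:8]1`.

As drawn, from left to right, this step is a 1,3-dipolar cycloaddition of a sulfine (a thiocarbonyl oxide) to an alkyne.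

I go through the bonds. C8-C5 forms and O1-C6 forms, so two new bonds appear. C8-S7 drops to a single bond. C5-C6 is a triple bond on the left and a double bond on the right. The product contains a five-membered ring of C5, C6, O1, S7 and C8.

What is open? How high is the saddle point above the two molecules? And when I say "the barrier", which number do I mean? I need a reference before I can answer. I fix it now: the setting, unless another is named: electronic energy, ωB97M-V/def2-TZVP//B3LYP-D3(BJ)/def2-SVP, the gas phase, with a barrier measured from the separated molecules.

The calculation places the saddle point at a barrier of 21.7 kcal/mol at ωB97M-V/def2-TZVP//B3LYP-D3(BJ)/def2-SVP in the gas phase, in electronic energy, above the separated molecules. That is my starting number. Now I go through the kinds of energy, one at a time.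

Zero-point energy is the vibrational energy that every molecule keeps in its lowest vibrational state. With that term included, I get a barrier of 23.6 kcal/mol at ωB97M-V/def2-TZVP//B3LYP-D3(BJ)/def2-SVP in the gas phase, in electronic energy with zero-point energy, above the separated molecules. At B3LYP-D3(BJ)/def2-SVP in the gas phase, electronic energy with zero-point energy in place of electronic energy raises the barrier, counted from the separated molecules, by 1.9 kcal/mol.

Enthalpy is my next stop, and there I get a barrier of 22.8 kcal/mol at ωB97M-V/def2-TZVP//B3LYP-D3(BJ)/def2-SVP in the gas phase, in enthalpy, above the separated molecules. At B3LYP-D3(BJ)/def2-SVP in the gas phase, enthalpy in place of electronic energy raises the barrier, counted from the separated molecules, by 1.1 kcal/mol.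

Free energy comes next, and I write down a barrier of 36.3 kcal/mol at ωB97M-V/def2-TZVP//B3LYP-D3(BJ)/def2-SVP in the gas phase, in free energy (harmonic, 1 atm), above the separated molecules. I change the treatment of the low modes and have a barrier of 36.8 kcal/mol at ωB97M-V/def2-TZVP//B3LYP-D3(BJ)/def2-SVP in the gas phase, in free energy (low modes after Grimme, 1 atm), above the separated molecules. Switching the standard state on the harmonic treatment, I land on a barrier of 34.4 kcal/mol at ωB97M-V/def2-TZVP//B3LYP-D3(BJ)/def2-SVP in the gas phase, in free energy (harmonic, 1 M), above the separated molecules. With both changes in place, I arrive at a barrier of 34.9 kcal/mol at ωB97M-V/def2-TZVP//B3LYP-D3(BJ)/def2-SVP in the gas phase, in free energy (low modes after Grimme, 1 M), above the separated molecules.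

Where does the step lead? It has a reaction energy of -47.8 kcal/mol at ωB97M-V/def2-TZVP//B3LYP-D3(BJ)/def2-SVP in the gas phase, in electronic energy, between the minima at the two ends of the path. It also has a reaction energy of -58.7 kcal/mol at B3LYP-D3(BJ)/def2-SVP in the gas phase, in electronic energy, between the minima at the two ends of the path.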